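`C1CCC([C@@H:6]2[CH:5]=[CH:8][CH2:7][N:2]=[N:3]2)C1>>C1CCC(/[CH:6]=[CH:5]\[CH:8]=[CH2:7])C1.[N:3]#[N:2]`

`c1cc([C@@H:6]2[CH:5]=[CH:8][CH2:7][N:2]=[N:3]2)co1>>c1cc(/[CH:6]=[CH:5]\[CH:8]=[CH2:7])co1.[N:3]#[N:2]`

Taken from left to right as drawn, each of the two reactions is a retro-Diels-Alder loss of dinitrogen from a 3,6-dihydropyridazine to a diene.

One group is all that separates the two structures: the cyclopentyl member carries a cyclopentyl group on C6, and the 3-furyl member carries a 3-furyl group on that carbon. On the left-hand side of each reaction stands a single molecule, a six-membered ring that runs C6, N3, N2, C7, C8, C5 and back to C6, with double bonds at N2-N3 and C5-C8. C7 is a plain methylene carbon, and C6 carries one hydrogen and the group. On the right-hand side stand two molecules: dinitrogen, made of N2 and N3, and an open-chain diene running C7, C8, C5, C6. In both reactions the ring loses two bonds: C6-N3 breaks and C7-N2 breaks. N2-N3, double on the left, is triple on the right. C6-C5 rises to a double bond, C8-C7 rises to a double bond, and C5-C8 drops to a single bond. The changed group sits directly on C6 on each side, an atom whose bonds change: in the ring C6 is bonded to N3, and in the diene it is the chain-end carbon of the C6-C5 double bond, with C7 as the methylene at the opposite end.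

Neither the kind of energy nor the level changes: each number is an electronic reaction energy at B3LYP-D3(BJ)/def2-SVP; reactants and products keep their gas-phase structures, and the solvent model is applied to these in a single-point calculation; which member has the lower, that is the more negative, reaction energy is said only for differences above 1.0 kcal/mol; right-hand side less left-hand side, taken between the separate, relaxed molecules of the two sides: that is either member's reaction energy.

Taken in the gas phase, the reaction energy is -32.3 kcal/mol in the cyclopentyl member's case and -36.5 kcal/mol in the 3-furyl member's; the 3-furyl member's reaction energy is the lower of the two, by 4.2 kcal/mol.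

The reaction energies in a conductor-like polarizable continuum model of acetonitrile are -29.0 kcal/mol (the cyclopentyl member) and -33.8 kcal/mol (the 3-furyl member): a difference of 4.8 kcal/mol, and the 3-furyl member lies lower.

The difference, the 3-furyl member's reaction energy less the cyclopentyl member's, is itself a reaction energy: that of a formal exchange, the 3-furyl member's reaction run forwards and the cyclopentyl member's run backwards.

On going from the gas phase to the conductor-like model of acetonitrile the reaction energy of the cyclopentyl member shifts by +3.3 kcal/mol, the one of the 3-furyl member by +2.7 kcal/mol: the difference goes from -4.2 kcal/mol to -4.8 kcal/mol, a change of 0.6 kcal/mol.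

Within the class (315 counted pairs from 253 reactions), by size, reaction energies shift by 3.2 kcal/mol in the median and differences change by 0.4 kcal/mol; eight in ten differences change by no more than 0.8 kcal/mol; ranking is possible in the gas phase for 240 pairs: in the conductor-like model of acetonitrile the ranking comes out the same in 221, opposite in 1, too close to call in 18; this pair is one of the pairs counted for the class.

If a further pair from the class is to be judged, take the difference in the conductor-like model of acetonitrile to be its value in the gas phase: within 0.8 kcal/mol of that value eight times out of ten; of the 240 ranked pairs the ranking survives in 221; single reaction energies are shifted at least twice as much, 3.2 kcal/mol against 0.4 kcal/mol in the median; the accuracy of the continuum model is not what these counts test.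

Held against that rule, this pair's difference changes by 0.6 kcal/mol, within the rule's 0.8 kcal/mol; in the gas phase as in the conductor-like model of acetonitrile, the lower reaction energy belongs to the 3-furyl member.

How often such an estimate holds was counted on some computed cases of the class; for further cases it may hold less often.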